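On the left of `[H]/N=[C:8](/N)[N:3](N)/[CH:6]=[N:9]/[H]>>[H]/N=[C:8](/N)[NH:9]/[CH:6]=[N:3]/N`, C8 carries an imino group and an amino group, N3 carries a further amino group, and C6 and N9 each carry a hydrogen. N3 is bonded to C8 and to C6, and C6 is double-bonded to N9. On the right, the amino group stays on N3, the hydrogen stays on N9, and C8 with its two groups is attached to N9. C8-N9 forms and N3-C8 breaks. N3-C6 rises to a double bond, and C6-N9 drops to a single bond. At the saddle point between the two sides, the reacting atoms C8, N3, C6 and N9 form a ring of four atoms. The saddle point and the minima on both sides were optimised at B3LYP-D3(BJ)/def2-SVP in the gas phase, and every other level here is a single point on those geometries. How high is the barrier to this shift of C8 from N3 to N9, and how far does the number differ from one level to the next? What separates the two ends of the path? Energies are given in electronic energy at B3LYP-D3(BJ)/def2-SVP in the gas phase, unless something else is named, and a barrier is counted from the minimum at the reactant end of the path.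

With the basis set kept, set against B3LYP-D3(BJ)/def2-SVP, B3LYP/def2-SVP//B3LYP-D3(BJ)/def2-SVP moves the barrier, counted from the minimum at the reactant end of the path, by 0.5 kcal/mol, which counts as about the same, both in electronic energy in the gas phase. The two remaining levels carry another functional and another basis set. For one of them, set against B3LYP-D3(BJ)/def2-SVP, M06-2X/def2-TZVP//B3LYP-D3(BJ)/def2-SVP moves the barrier, counted from the minimum at the reactant end of the path, by 0.9 kcal/mol, which counts as about the same, both in electronic energy in the gas phase. For the other, set against B3LYP-D3(BJ)/def2-SVP, ωB97M-V/def2-TZVP//B3LYP-D3(BJ)/def2-SVP moves the barrier, counted from the minimum at the reactant end of the path, by 0.7 kcal/mol, which counts as about the same, both in electronic energy in the gas phase. The barriers themselves stand in the same order of levels, headed by the geometry's own level. On the geometries optimised at B3LYP-D3(BJ)/def2-SVP, the saddle point's and those of the minima on both sides, the barrier in electronic energy above the minimum at the reactant end of the path in the gas phase comes to 56.0 kcal/mol at B3LYP-D3(BJ)/def2-SVP, 55.5 kcal/mol at B3LYP/def2-SVP, 56.9 kcal/mol at M06-2X/def2-TZVP and 55.3 kcal/mol at ωB97M-V/def2-TZVP.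

The two ends of the path remain, the structure with C8 on N3 and the structure with C8 on N9. Between them the calculation finds a 0.8 kcal/mol reaction energy in electronic energy between the minima at the two ends of the path at B3LYP-D3(BJ)/def2-SVP in the gas phase. The same pair of minima has a -0.3 kcal/mol reaction energy in electronic energy between the minima at the two ends of the path at B3LYP/def2-SVP//B3LYP-D3(BJ)/def2-SVP in the gas phase. Then comes a 1.1 kcal/mol reaction energy in electronic energy between the minima at the two ends of the path at M06-2X/def2-TZVP//B3LYP-D3(BJ)/def2-SVP in the gas phase. Last stands a 1.5 kcal/mol reaction energy in electronic energy between the minima at the two ends of the path at ωB97M-V/def2-TZVP//B3LYP-D3(BJ)/def2-SVP in the gas phase.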